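`Brc1ccc([C:3](=[O:8])[CH2:4][SiH3:9])cc1`

Before trusting any barrier, look at what sits on the reacting atoms. C3 is a carbonyl carbon: it carries O8 by a double bond, a benzene ring with a bromine para to the point of attachment, and the methylene carbon C4. C4 holds the silyl group through Si9, and O8 has no partner but C3.

The reaction as drawn is `Brc1ccc([C:3](=[O:8])[CH2:4][SiH3:9])cc1>>Brc1ccc([C:3]([O:8][SiH3:9])=[CH2:4])cc1`. As drawn, from left to right, this step is a 1,3-shift of a silyl group from carbon to oxygen.

Set the two sides against each other: Si9-O8 forms and Si9-C4 breaks, while C3-O8 drops to a single bond and C4-C3 rises to a double bond. What has to be known before a number can mean anything? Where the structures come from, to begin with. The saddle point and the minima on both sides were optimised at B3LYP-D3(BJ)/def2-SVP in gas phase, and every other level here is a single point on those structures.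

Two questions stay open. How high is the barrier at the geometry's own level? And how far does that figure differ from level to level?

What follows is electronic energy at B3LYP-D3(BJ)/def2-SVP in the gas phase, with each barrier counted from the reactant at its lowest located minimum, wherever nothing else is named. For the shift of the silyl group, the calculation finds a 30.4 kcal/mol barrier in electronic energy above the reactant at its lowest located minimum at B3LYP-D3(BJ)/def2-SVP in the gas phase. The two ends of the step are separated by a reaction energy of -4.5 kcal/mol in electronic energy between the reactant and the product, each at its lowest located minimum at B3LYP-D3(BJ)/def2-SVP in the gas phase.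

A sceptic asks next what a second level makes of the same structures. Take B3LYP/def2-SVP. A single point yields a 29.5 kcal/mol barrier in electronic energy above the reactant at its lowest located minimum at B3LYP/def2-SVP//B3LYP-D3(BJ)/def2-SVP in the gas phase. For the two ends it brings a reaction energy of -5.3 kcal/mol in electronic energy between the reactant and the product, each at its lowest located minimum at B3LYP/def2-SVP//B3LYP-D3(BJ)/def2-SVP in the gas phase. How large is the shift? With B3LYP-D3(BJ)/def2-SVP as the reference, B3LYP/def2-SVP//B3LYP-D3(BJ)/def2-SVP moves the barrier, counted from the reactant at its lowest located minimum, by no more than 0.9 kcal/mol, in electronic energy in the gas phase: the two values count as about the same.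

Now change the basis set and ask again, at B3LYP/6-31G(d). Here the saddle point stands at a 28.7 kcal/mol barrier in electronic energy above the reactant at its lowest located minimum at B3LYP/6-31G(d)//B3LYP-D3(BJ)/def2-SVP in the gas phase. The step itself comes to a reaction energy of -3.9 kcal/mol in electronic energy between the reactant and the product, each at its lowest located minimum at B3LYP/6-31G(d)//B3LYP-D3(BJ)/def2-SVP in the gas phase. Does that barrier stand apart from the reference? With B3LYP-D3(BJ)/def2-SVP as the reference, B3LYP/6-31G(d)//B3LYP-D3(BJ)/def2-SVP gives a barrier, counted from the reactant at its lowest located minimum, that is 1.7 kcal/mol lower, in electronic energy in the gas phase.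

What of another functional with another basis set, M06-2X/def2-TZVP? The same structures receive a 27.4 kcal/mol barrier in electronic energy above the reactant at its lowest located minimum at M06-2X/def2-TZVP//B3LYP-D3(BJ)/def2-SVP in the gas phase. The two ends are now separated by a reaction energy of -10.2 kcal/mol in electronic energy between the reactant and the product, each at its lowest located minimum at M06-2X/def2-TZVP//B3LYP-D3(BJ)/def2-SVP in the gas phase. Again the shift has to be stated: with B3LYP-D3(BJ)/def2-SVP as the reference, M06-2X/def2-TZVP//B3LYP-D3(BJ)/def2-SVP gives a barrier, counted from the reactant at its lowest located minimum, that is 3.0 kcal/mol lower, in electronic energy in the gas phase.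

One level remains to be checked, PBE0-D3(BJ)/def2-TZVP. Its single point gives a 26.7 kcal/mol barrier in electronic energy above the reactant at its lowest located minimum at PBE0-D3(BJ)/def2-TZVP//B3LYP-D3(BJ)/def2-SVP in the gas phase. Across the step it gives a reaction energy of -5.0 kcal/mol in electronic energy between the reactant and the product, each at its lowest located minimum at PBE0-D3(BJ)/def2-TZVP//B3LYP-D3(BJ)/def2-SVP in the gas phase. And the last shift? With B3LYP-D3(BJ)/def2-SVP as the reference, PBE0-D3(BJ)/def2-TZVP//B3LYP-D3(BJ)/def2-SVP gives a barrier, counted from the reactant at its lowest located minimum, that is 3.7 kcal/mol lower, in electronic energy in the gas phase.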